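The step is drawn as `c1c(COC(N[c:2]2[cH:5]nc3n(c2=O)cccc3)=O)cc(cc1)F.[CH3:8]>>O=C(N[C:2]1[C@@H:5]([CH3:8])N=C2N(C=CC=C2)C1=O)OCc1cccc(c1)F`. On the substrate, C5 carries one hydrogen and is bonded to a ring nitrogen and to C2. C2 in turn carries the nitrogen of the carbamate side chain and is bonded to the ring carbonyl carbon. The fluorine stands on the benzyl ring at the other end of that side chain, outside the ring that reacts. The methyl radical supplies C8, which carries three hydrogens and no other substituent. As drawn, the step is an addition of a small carbon radical to a carbon of a six-membered aromatic ring.

The drawn structures ask for one new bond, C5-C8, and for no bond to break. In the product C5 is a saturated ring carbon bearing hydrogen and the methyl group, C2 holds the unpaired electron, and C2-C5 becomes a single bond. How long is the forming bond at the transition state? Where does C2-C5 stand there, beside its length in the substrate and in the product?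

For the substrate, the optimised structure has a C2-C5 separation of 1.37 Å at the start of the path. The new bond and the ring bond appear as C5-C8 at 2.23 Å at the transition state and C2-C5 at 1.39 Å at the transition state. The other side of the step has a C5-C8 length of 1.54 Å at the end of the path and C2-C5 at 1.49 Å at the path's end.

How large is the barrier, and what energy separates the two sides? For the energies, numbers mean gas-phase free energy (Grimme's treatment of low modes, 1 atm and 298 K), measured from the separate molecules. A neural network potential named OrbMol v2 provided both energies and geometries. The computation shows a 16.2 kcal/mol barrier. For the two sides of the step it has a reaction energy of -11.0 kcal/mol between the separated, relaxed molecules of the two sides. The path was followed from a single initial conformer. The potential approximates ωB97M-V with def2-TZVPD. A fit to DFT on similar steps raised the energy of the separated reactants by four tenths of a kcal/mol.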